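At the reactant end of the path stands `C[C:5]1=[CH:1][C:8](=O)[C@@:9]1(C)C(C)(C)C`, a four-membered carbon ring closed by C1, C5, C9 and C8. C8 is the carbonyl carbon of the ring, bonded to C1 and to C9. C9 is a quaternary centre: besides C8 and C5 it carries a methyl group and a tert-butyl group. C5 carries a second methyl group and is joined to C1 by the ring's double bond, and C1 bears the one ring hydrogen. Drawn with labels on the reacting atoms, the step runs `CC(C)(C)[C@@:9]1(C)[C:5](C)=[CH:1][C:8]1=O>>CC(C)(C)/[C:9](C)=[C:5](\C)[CH:1]=[C:8]=O`.

As drawn, from left to right, this step is an electrocyclic ring opening of a cyclobutenone to a vinylketene.

Reading the two sides against each other, one bond breaks, C8-C9, and the ring is gone on the right. There C1-C5 drops to a single bond, C8-C1 rises to a double bond, and C5-C9 rises to a double bond. C8 then stands between C1 and the oxygen, doubly bonded to each. C9 keeps its methyl and tert-butyl groups, and C5 keeps its methyl group.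

In this discussion, by bond order is meant the Wiberg bond order in the IAO basis. Along the path the bonds change in one stage. How far along the stretch in which the bonds change does C8-C9 reach the midpoint of its change? C8-C9 has made half of its change by 46% of the stretch of the path in which the bonds change.

Energies are given in electronic energy at B3LYP-D3(BJ)/def2-SVP in the gas phase, unless something else is named, and a barrier is counted from the minimum at the reactant end of the path. Where, then, does the transition state lie? The transition state is reached at 53% of the stretch of the path in which the bonds change. The bond to read at that point is C8-C9, between the carbonyl carbon and the quaternary centre: 53% of the way along the stretch of the path in which the bonds change the electronic energy at B3LYP-D3(BJ)/def2-SVP in the gas phase lies 31.6 kcal/mol above the minimum at the reactant end of the path; C8-C9 measures 2.15 Å (bond order 0.38).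

How high does the path stand at the transition state, counted from the reactant end? The calculation finds a barrier of 31.6 kcal/mol in electronic energy above the minimum at the reactant end of the path at B3LYP-D3(BJ)/def2-SVP in the gas phase. Beside it stands a barrier of 34.8 kcal/mol in electronic energy above the minimum at the reactant end of the path at ωB97M-V/def2-TZVP//B3LYP-D3(BJ)/def2-SVP in the gas phase.

How far has the bond change come at the transition state? Judged by how far the bond change has come at the transition state, 61% (under 40% early, over 60% late), the transition state is late; the per cent of the stretch says where it lies on the way, which is another measure.

Beyond the transition state the atoms to read are once more C8 and C9: 97% of the way along the stretch of the path in which the bonds change the electronic energy at B3LYP-D3(BJ)/def2-SVP in the gas phase lies 23.1 kcal/mol above the minimum at the reactant end of the path; C8-C9 measures 2.56 Å (bond order 0.10).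

The path goes on beyond the point at 97% of that stretch: the energy there is still 13.9 kcal/mol above the minimum at the product end of the path. For the step as a whole the calculation gives a 9.2 kcal/mol reaction energy in electronic energy between the minima at the two ends of the path at B3LYP-D3(BJ)/def2-SVP in the gas phase.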